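A: Two changes carry the step in `CC[CH2:10]/[CH:2]=[CH:7]\[CH:5]=[CH:1]/[C:3](C(=O)OC)=[CH2:4]>>CC/[CH:10]=[CH:2]/[CH:7]=[CH:5]\[CH:1]=[C:3](\C(=O)OC)[CH3:4]`: H10-C4 forms and H10-C10 breaks.

B: H10 leaves C10, the carbon that carries the ethyl group, and arrives at C4, the methylene end attached to C3. What lies between those two carbons?

A: A chain of C2, C7, C5, C1 and C3, with the ester group on C3. In the reactant the double bonds are C2-C7, C5-C1 and C3-C4.

B: And in the product?

A: The double bonds move along the chain. C10-C2 rises to a double bond, C7-C5 rises to a double bond and C1-C3 rises to a double bond. C2-C7 drops to a single bond, C5-C1 drops to a single bond and C3-C4 drops to a single bond. C4 ends as a methyl group on C3, beside the ester group.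

A: The step drawn here, read from left to right, is a [1,7]-sigmatropic hydrogen shift.

B: Then the open questions. How high is the saddle point between these two structures? And when someone quotes one figure for it, what kind of energy, what zero and what level stand behind that figure?

A: Those have to be fixed before any figure means anything. Barriers are counted from the reactant at its lowest located minimum; unless something else is named they are given in electronic energy, in the gas phase, at ωB97M-V/def2-TZVP//B3LYP-D3(BJ)/def2-SVP.

B: What is the barrier on those terms?

A: The calculation finds a 21.6 kcal/mol barrier in electronic energy above the reactant at its lowest located minimum at ωB97M-V/def2-TZVP//B3LYP-D3(BJ)/def2-SVP in the gas phase.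

B: The path from the saddle point ends on a minimum at the reactant side. Is that the point you counted from?

A: That minimum is a starting point of its own. The same saddle point carries a 20.0 kcal/mol barrier in electronic energy above the minimum at the reactant end of the path at ωB97M-V/def2-TZVP//B3LYP-D3(BJ)/def2-SVP in the gas phase.

B: Now hold the geometries as they are and change the level. What does each one give?

A: With the saddle point and the minima on both sides kept as optimised at B3LYP-D3(BJ)/def2-SVP, the barrier in electronic energy above the reactant at its lowest located minimum in the gas phase comes to 14.0 kcal/mol at B3LYP-D3(BJ)/def2-SVP, 15.9 kcal/mol at B3LYP-D3(BJ)/def2-TZVP, 19.3 kcal/mol at M06-2X/6-311+G(d,p), 11.6 kcal/mol at PBE0-D3(BJ)/def2-SVP and 21.6 kcal/mol at ωB97M-V/def2-TZVP.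

B: Take the geometry's own level as the reference. What shifts can you state against it, one at a time?

A: Going from B3LYP-D3(BJ)/def2-SVP to B3LYP-D3(BJ)/def2-TZVP//B3LYP-D3(BJ)/def2-SVP, in electronic energy in the gas phase, raises the barrier, counted from the reactant at its lowest located minimum, by 2.0 kcal/mol.

B: And the next one?

A: Going from B3LYP-D3(BJ)/def2-SVP to M06-2X/6-311+G(d,p)//B3LYP-D3(BJ)/def2-SVP, in electronic energy in the gas phase, raises the barrier, counted from the reactant at its lowest located minimum, by 5.3 kcal/mol.

B: Does any shift run the other way?

A: Going from B3LYP-D3(BJ)/def2-SVP to PBE0-D3(BJ)/def2-SVP//B3LYP-D3(BJ)/def2-SVP, in electronic energy in the gas phase, lowers the barrier, counted from the reactant at its lowest located minimum, by 2.4 kcal/mol.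

B: That leaves the end of the step. Where does it lead, with the former H10 bonded to C4?

A: The step shows a reaction energy of -5.7 kcal/mol in electronic energy between the minima at the two ends of the path at B3LYP-D3(BJ)/def2-SVP in the gas phase. The step has a reaction energy of -4.4 kcal/mol in electronic energy between the minima at the two ends of the path at ωB97M-V/def2-TZVP//B3LYP-D3(BJ)/def2-SVP in the gas phase.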